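The bonds to be made and broken carry their atom labels in the reaction as drawn: `C[C-:5]=[N+:3]=[C:7](C)O.C[CH3:4]>>C/[CH:5]=[N:3]/[C:7](C)(O)[CH2:4]C`. The steps of one class all share one pattern of changing bonds between the same elements; in this step a carbon-carbon bond forms, a carbon-hydrogen bond forms, a carbon-hydrogen bond breaks and a carbon-nitrogen double bond becomes a single bond; the members are steps that start from two molecules, taken from a public data set and computed anew. Of a structure only the changing bonds, and which of them have an atom in common, decide on membership; 9 non-hydrogen atoms is the largest member's size. C5-H4 and C7-C4 are the two bonds to be made, C4-H4 is the one to be broken, and C7-N3 drops to a single bond in the same step. One reactant, `C[C-:5]=[N+:3]=[C:7](C)O`, is an open chain built on C5, N3 and C7, joined by two double bonds. C5, at one end of that chain, bears a methyl group and a formal negative charge, and it has no hydrogen as drawn. N3, in the middle, bears a formal positive charge and no further group. C7, at the other end, bears a methyl group and a hydroxyl group. The other reactant, `C[CH3:4]`, is ethane: C4 is one of its two carbons, with a methyl group attached, and H4 is one of the three hydrogens on C4. In the product, `C/[CH:5]=[N:3]/[C:7](C)(O)[CH2:4]C`, the new C5-H4 bond gives C5 a hydrogen beside its methyl group. The new C7-C4 bond gives C7 an ethyl group beside its methyl and hydroxyl groups, and the drawn molecule carries no formal charge. On geometries from B3LYP-D3(BJ)/def2-SVP throughout: electronic energies in the gas phase, with barriers from the separated molecules. Between B3LYP-D3(BJ)/def2-SVP and ωB97M-V/def2-TZVP this step's barrier moves by +3.6 kcal/mol: from 27.3 kcal/mol to 30.9 kcal/mol. Over 54 steps of the class, computed alike, that change has a median of +3.3 kcal/mol; its middle eight tenths run from +0.2 kcal/mol to +5.4 kcal/mol: this step lies inside that span. Take the barrier at B3LYP-D3(BJ)/def2-SVP of a next step computed alike and add the median of its class; the barrier at ωB97M-V/def2-TZVP should lie within 3.1 kcal/mol of that: it held in eight of ten or more of these steps. Taken as it is, this step's barrier at B3LYP-D3(BJ)/def2-SVP misses the one at ωB97M-V/def2-TZVP by 3.6 kcal/mol; once the median is added the distance is 0.3 kcal/mol (the sum: 30.6 kcal/mol): within the allowance. This step belongs to the 54 steps counted.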